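The 3-furyl member: `CC[C:1](=[O:5])/[C:8](c1ccoc1)=[C:4](/C)[O:7][C:2](C)=O>>CC/[C:1]([O:5][C:2](C)=O)=[C:8](\c1ccoc1)[C:4](C)=[O:7]`

The acetoxy member: `CC[C:1](=[O:5])/[C:8](OC(C)=O)=[C:4](/C)[O:7][C:2](C)=O>>CC/[C:1]([O:5][C:2](C)=O)=[C:8](\OC(C)=O)[C:4](C)=[O:7]`

As drawn, from left to right, either reaction is a 1,5-shift of an acyl group between the two oxygens of an enol ester of a 1,3-dicarbonyl compound.

Both reactions share one skeleton. C1 carries an ethyl group and O5, C4 carries a methyl group and O7, and C8 stands between them, bonded to both. In each reactant, C1 is a ketone carbon, C8 and C4 share the carbon-carbon double bond, and O7 holds an acetyl group whose carbonyl carbon is C2.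

For the 3-furyl member and the acetoxy member alike, O5-C2 forms and O7-C2 breaks. The acetyl group passes from O7 to O5. C4-O7 rises to a double bond, O5-C1 drops to a single bond, C1-C8 rises to a double bond, and C8-C4 drops to a single bond.

The one group that is changed sits on C8. In the 3-furyl member it is a furan ring, joined to C8 through a ring carbon. In the acetoxy member it is an acetoxy group, joined to C8 through its oxygen, and it stays on C8 as drawn. C8 gains and loses no bond partner, though it lies next to C1 and C4, and it stands two bonds from O5 and two from O7.

Each product has a methyl ketone at C4 and an enol ester at C1, with the ethyl group and the acetyl-bearing O5 both on C1.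

One set of geometries, from the gas phase, serves both media; a gap is called only where it is larger than 1.0 kcal/mol; electronic energy and the level B3LYP-D3(BJ)/def2-SVP apply to every barrier here; the zero of both barriers is the reactant at its lowest located minimum.

In the gas phase one finds a barrier of 12.2 kcal/mol for the 3-furyl member and of 13.6 kcal/mol for the acetoxy member, a gap of 1.4 kcal/mol with the 3-furyl member as the lower.

In a conductor-like polarizable continuum model of acetonitrile the calculation gives 12.3 kcal/mol for the 3-furyl member and 14.2 kcal/mol for the acetoxy member; the gap is 1.9 kcal/mol, and the lower barrier is the 3-furyl member's.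

The change from the gas phase to the conductor-like model of acetonitrile moves the 3-furyl member's barrier by +0.1 kcal/mol and the acetoxy member's by +0.6 kcal/mol; the gap, the acetoxy member's barrier less the 3-furyl member's, goes from +1.4 kcal/mol to +1.9 kcal/mol: a move of 0.5 kcal/mol.

Taking the counted pairs of the class together, 311 pairs of 235 reactions, a single barrier moves by a median of 0.5 kcal/mol, the gap of a pair by a median of 0.3 kcal/mol, signs left aside; eight of ten gaps stay within 0.8 kcal/mol; the order that is called in the gas phase, in 175 pairs, stands in the conductor-like model of acetonitrile in 149, is turned round in none and is too close to call in 26; this pair is among those counted.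

When a further pair of the class is taken up, the gap in the gas phase carries over to the conductor-like model of acetonitrile as it is, within 0.8 kcal/mol in eight cases of ten; a single barrier moves further, though by less than twice as much: 0.5 kcal/mol in the median against 0.3 kcal/mol; none of these numbers says how accurate the continuum model is.

This pair's own move of the gap, 0.5 kcal/mol, lies within the 0.8 kcal/mol that covers eight cases of ten; and the order stands: the lower barrier is the 3-furyl member's in the gas phase and in the conductor-like model of acetonitrile.

How often such an estimate holds was counted on some computed cases of the class; for further cases it may hold less often.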